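Let us put up what the forecaster could see, and what it could not. It had the drawn reactant `C[N:9]([C:6]#N)[CH2:2][OH:1]`, the two products `C[N:9]=[CH2:2]` and `N#[C:6][OH:1]`, and the bonds that change. It had no number from any calculation. From the drawing we read this much ourselves. O1 sits on the methylene carbon C2, C2 is bonded to N9, and N9 bears the cyano carbon C6. Between reactant and products O1-C6 forms, while N9-C6 breaks and C2-O1 breaks. C2-N9 rises to a double bond. The reacting atoms O1, C2, N9 and C6 make a ring of four at the transition state.

Now the reasoning. The forecaster reasoned that a ring this tight would be costly to reach. It argued that a strong carbon-oxygen single bond and the nitrogen-carbon bond of the cyanamide would both have to give, so it expected a high barrier. The forecaster thought the nitrogen lone pair should be well placed to become the imine pi bond, which it expected to ease matters only in part. It reasoned that the oxygen would have to reach over to the cyano carbon, so C2-O1 should be stretched well beyond a normal single bond. The bond from nitrogen to the cyano carbon was expected to be lengthened as well. The forecaster judged that trading two single bonds for one single bond and one pi bond should cost some energy, and it concluded that the transition state would be central.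

The energies are electronic energies at B3LYP-D3/TZVP in the gas phase, each side as the set optimised it, each molecule on its own: the energies and the saddle point come from the RGD1 data set, which assigned the saddle point to this reaction with a trained classifier and reports no path followed from it at a DFT level. Ours are the bond orders (Wiberg, IAO basis) and the IAO charges, at B3LYP-D3(BJ)/def2-SVP on the set's geometries.

We begin with geometry, bond by bond. For the carbon-oxygen bond that breaks, the optimised saddle point has C2-O1 measuring 2.21 Å at the transition state. On that length, the forecast of 1.90 Å for C2-O1 is 0.31 Å shorter than the calculated value. Opposite it in the ring we find N9-C6 measuring 1.42 Å. The forecast of 1.75 Å for N9-C6 is 0.33 Å longer than the calculated value. The new contact closes the ring, with O1-C6 measuring 1.97 Å.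

How far has each bond come in bond order? On the two breaking bonds: C2-O1 stands at 68% of its change in bond order, and N9-C6 stands at 19% of its change in bond order. For the forming one, O1-C6 stands at 28% of its change in bond order. Over the set, the three forming and breaking bonds have made 38% of their change in bond order on average. As for where the saddle point lies, the blind forecast that the transition state would be central does not hold: this is an early transition state.

Now the energies. For the step as written we have a reaction energy that comes to 23.6 kcal/mol. The way back has a reverse barrier above the separate products that comes to 45.0 kcal/mol. In the forward direction the calculation gives a 68.6 kcal/mol barrier above the reactant. Set against this number, the blind forecast of 42.0 kcal/mol for the barrier lies 26.6 kcal/mol under the calculated value.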